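Which bonds between the labelled atoms are made and broken in `CO[C@@H:3]1[C:5](=O)[CH:8]=[C:4]1F>>CO/[CH:3]=[C:4](\F)[CH:8]=[C:5]=O`, and what barrier does the step have? C5-C3 is the one bond to be broken; none has to be made between atoms that stand apart in the reactant, and the other changes are changes of order along the atoms C3, C4, C8 and C5. As drawn, from left to right, this step is an electrocyclic ring opening of a cyclobutenone to a vinylketene. The reactant is a four-membered carbocycle of C3, C5, C8 and C4. C5 is the carbonyl carbon of the ring: it carries its oxygen by a double bond and has single bonds to C3 and C8. C3 is the one saturated ring atom and, as drawn, a stereocentre; it bears a methoxy group and a hydrogen. C8 bears a hydrogen and is joined to C4 by the double bond of the ring. C4 bears the fluorine and no hydrogen. The bond that breaks, C5-C3, lies across the ring from the C8-C4 double bond and joins the carbonyl carbon to the carbon with the methoxy group. In the step, C5-C3 breaks, C5-C8 rises to a double bond, C8-C4 drops to a single bond and C4-C3 rises to a double bond. The product is an open chain with two new features: a ketene unit, in which C5 bears its oxygen and a double bond to C8, and a double bond between C3 and C4, with the methoxy group on C3 and the fluorine on C4 drawn on the same side of it. Both barriers are electronic energies in the gas phase, counted from the reactant at its lowest located minimum, on geometries from B3LYP-D3(BJ)/def2-SVP. +4.5 kcal/mol: by so much this step's barrier moves from B3LYP-D3(BJ)/def2-SVP, 18.7 kcal/mol, to ωB97M-V/def2-TZVP, 23.2 kcal/mol. Over 578 steps of the class, computed alike, that change has a median of +3.4 kcal/mol; its middle eight tenths run from +2.4 kcal/mol to +4.4 kcal/mol: this step lies over the upper end of that span. Add the class's median to a barrier at B3LYP-D3(BJ)/def2-SVP: in eight of ten or more of these steps the sum lay within 1.0 kcal/mol of the barrier at ωB97M-V/def2-TZVP; on a next step of the class allow for as much. Held against this step: the sum, 22.1 kcal/mol, lies 1.1 kcal/mol from the barrier at ωB97M-V/def2-TZVP, 23.2 kcal/mol: outside the allowance.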